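The bonds to be made and broken stand in the labelled equation `C[CH:5]=[N+:6]=[N-:1].C[C:2](C)=[N:3]C(F)(F)F>>C[C@H:5]1[N:6]=[N:1][N:3](C(F)(F)F)[C:2]1(C)C`. The step drawn here, read from left to right, is a 1,3-dipolar cycloaddition of a diazo compound to an imine. Two bonds form, C5-C2 and N1-N3, and no bond breaks outright. C5-N6 drops to a single bond, and C2-N3 drops to a single bond as well. The diazo compound `C[CH:5]=[N+:6]=[N-:1]` supplies three reacting atoms in a row: C5, N6 and N1. C5 is a carbon that bears one methyl group and one hydrogen and is doubly bonded to N6. N6 is the central nitrogen, with a formal positive charge, and it is doubly bonded to the terminal nitrogen N1, which carries a formal negative charge. The imine `C[C:2](C)=[N:3]C(F)(F)F` supplies two reacting atoms, C2 and N3, joined by a double bond. C2 bears two methyl groups and no hydrogen. N3 bears a trifluoromethyl group. The new carbon-carbon bond joins the carbon end of the diazo unit to the imine carbon, and the new nitrogen-nitrogen bond joins the terminal nitrogen of the diazo unit to the imine nitrogen. The bonds within the trifluoromethyl group and the three methyl groups are the same on both sides of the equation. At the saddle point the reacting atoms C5, N6, N1, N3 and C2 form a ring of five atoms. The product `C[C@H:5]1[N:6]=[N:1][N:3](C(F)(F)F)[C:2]1(C)C` carries no formal charges and contains a new ring of five atoms. The double bond in that ring joins N6 and N1, N3 now bears three single bonds, and C5 is a stereocentre with methyl, hydrogen, N6 and C2 as its four substituents. Counted from the separated molecules; in this class two molecules meet at the saddle point; all at B3LYP-D3(BJ)/def2-SVP, geometries and harmonic frequencies too, as ideal gases at 298.15 K and 1 atm each. From electronic to Gibbs free energy a barrier adds three changes: zero-point energy, thermal enthalpy, and entropy times minus the temperature. In electronic energy 9.9 kcal/mol, in free energy 26.5 kcal/mol: this reaction's correction comes to +16.6 kcal/mol. By itself the entropy term is +15.7 kcal/mol: two molecules that moved freely are one unit at the saddle point, and that motion is now vibration. Four in five of 54 counted reactions of the class show a correction from +13.8 kcal/mol to +15.8 kcal/mol, median +14.7 kcal/mol; here it lies over that range. What to try on a further reaction of the class: add 14.7 kcal/mol, allow a margin of 1.1 kcal/mol; at least four cases in five stayed inside that. 9.9 kcal/mol plus 14.7 kcal/mol makes 24.6 kcal/mol; computed: 26.5 kcal/mol; the gap, 1.9 kcal/mol, lies outside the margin.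

How often such an estimate holds was counted on some computed cases of the class; for further cases it may hold less often.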